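Faced with `n1c2c(oc1N1CCN(CC1)C)c(c[c:5]([Cl:4])c2)C.C[S-:1]>>N1(C)CCN(c2oc3c(n2)c[c:5](cc3C)[S:1]C)CC1.[Cl-:4]`, the forecaster thought first of where negative charge could go on the ring. The drawing shows an attack by an anionic nucleophile on an aromatic carbon that bears a halogen. In the drawn structures C5 bears the chlorine and S1 bears the formal negative charge. C5-S1 forms and C5-Cl4 breaks.

Can the ring hold charge at C5? The forecaster reasoned that no nitro, cyano or carbonyl group stood ortho or para to C5. The forecaster thought that the lone pairs of the ring oxygen would push electrons back. The forecaster argued that the ring nitrogen could not accept charge from its meta position. The forecaster assumed that the piperazine amino group and the methyl group would give the ring further electrons. The forecaster concluded that the ring would offer no good charge sink.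

What would the attack cost? The forecaster judged the methanethiolate a modest nucleophile in the gas phase, since its charge should sit on sulfur. The forecaster expected contacts of the ion with ring and piperazine hydrogens to be lost at the transition state. The forecaster reasoned that this loss would add to the barrier.

And the two changing bonds? The forecaster expected C5-Cl4 to be stretched well beyond its normal length at the transition state, since the ring should stabilise no adduct. The forecaster expected C5-S1 to be longer there than a normal aryl sulfide bond.

A neural network potential named OrbMol v2 supplied both geometries and energies. Throughout, the measure is gas-phase electronic energy, from the two partners' complex.

What does the climb come to? The calculation returns a barrier that comes to 23.4 kcal/mol. The blind forecast of 33.0 kcal/mol for the barrier turned out 9.6 kcal/mol too high. Just one starting arrangement and conformer of the partners was followed.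

And the balance of the whole step? The two sides show a reaction energy of -34.7 kcal/mol between the path's two minima, with the products still together as one complex.

How much bond exists at the transition state? Charges and Wiberg bond orders come from GFN2-xTB. The optimised saddle point has C5-S1 with a bond order of 0.43 at the saddle, beside C5-Cl4 with a bond order of 0.86.

Has charge moved between the partners? The methanethiolate has given up electron density at the saddle point, and the substrate has taken up electron density at the transition state.

What scale does a length need? For the sulfur bond, the product side supplies C5-S1 measuring 1.77 Å at the product end of the path. The saddle point has C5-S1 of length 2.28 Å in the transition state. The forecast of 2.12 Å for C5-S1 came out 0.16 Å too short.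

The chlorine bond needs the reactant side, with C5-Cl4 of length 1.75 Å at the path's start. Beside it the saddle point has C5-Cl4 at 1.84 Å in the transition structure. The guess of 2.20 Å for C5-Cl4 proved 0.36 Å too long. The potential approximates ωB97M-V/def2-TZVPD. The energy of the saddle point was lowered by three tenths of a kcal/mol, a correction fitted to DFT on steps of this kind.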